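`CC[N+:3](=[CH2:2])[O-:6].N#CC[CH:7]=[CH2:4]>>CC[N:3]1[CH2:2][CH2:4][C@@H:7](CC#N)[O:6]1`

`COC(=O)C[N+:3](=[CH2:2])[O-:6].N#CC[CH:7]=[CH2:4]>>COC(=O)C[N:3]1[CH2:2][CH2:4][C@@H:7](CC#N)[O:6]1`

Taken from left to right as drawn, the one reaction is a 1,3-dipolar cycloaddition of a nitrone to an alkene and so is the other.

The ethyl member and the (methoxycarbonyl)methyl member share their alkene, whose C4 is a methylene end and whose C7 carries a cyanomethyl group. On the left-hand side of each reaction stand two molecules: that alkene and a nitrone, in which a double bond joins the methylene carbon C2 to N3 and O6 is singly bonded to N3. In the nitrone, N3 carries a formal positive charge and O6 a formal negative charge. On the right-hand side stands one neutral molecule with a ring of five atoms: N3, C2, C4, C7 and O6. The right-hand side has two bonds that the left-hand side lacks: C2-C4 forms, and O6-C7 forms. The C2-N3 double bond drops to a single bond, and the C4-C7 double bond drops to a single bond. The changed group is the substituent on N3: an ethyl group in the ethyl member, a (methoxycarbonyl)methyl group in the (methoxycarbonyl)methyl member. On each side it sits directly on N3, an atom whose bonds change. In the (methoxycarbonyl)methyl member, the ester group is joined to N3 through one methylene carbon.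

Either member's reaction energy is a difference between the separate, relaxed molecules of the two sides: right-hand side less left-hand side; reaction energies are ranked with their signs, the more negative being the lower, and not ranked at 1.0 kcal/mol or less apart; the same structures, optimised at B3LYP-D3(BJ)/def2-SVP, are used for both kinds of energy, and the harmonic frequencies come from that level; only the kind of energy changes; level and medium stay B3LYP-D3(BJ)/def2-SVP and the gas phase; free energy is meant at 298.15 K, with each molecule as an ideal gas at 1 atm; both reactions join two molecules into one; the entropy lost with the free motion of two molecules enters only the free energy, with a plus sign.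

The ethyl member's reaction energy in electronic energy amounts to -33.5 kcal/mol, the (methoxycarbonyl)methyl member's to -38.7 kcal/mol, so that the (methoxycarbonyl)methyl member lies 5.2 kcal/mol lower.

The ethyl member has a reaction energy of -15.8 kcal/mol in free energy, the (methoxycarbonyl)methyl member one of -19.6 kcal/mol, so that the (methoxycarbonyl)methyl member lies 3.8 kcal/mol lower.

The difference, the (methoxycarbonyl)methyl member's reaction energy less the ethyl member's, is what a formal exchange would cost or give: the (methoxycarbonyl)methyl member's reaction forwards together with the ethyl member's backwards.

The ethyl member's reaction energy shifts by +17.7 kcal/mol between electronic energy and free energy; the (methoxycarbonyl)methyl member's shifts by +19.1 kcal/mol: the difference goes from -5.2 kcal/mol to -3.8 kcal/mol, a change of 1.4 kcal/mol.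

From 353 reactions of this class 286 pairs were formed and counted: 0.5 kcal/mol is the median size of a difference's change, 17.5 kcal/mol that of a reaction energy's shift; in eight pairs out of ten the change is 1.0 kcal/mol or less; 195 pairs can be ranked in electronic energy, and in free energy the ranking is unchanged in 174, reversed in none and lost, as too close, in 21; this pair was itself counted.

In the case of one more pair from this class, take the difference in free energy to be its value in electronic energy: within 1.0 kcal/mol of that value eight times out of ten; of the 195 ranked pairs the ranking survives in 174; one reaction energy alone shifts by 17.5 kcal/mol in the median, at least double the 0.5 kcal/mol of a difference; what is measured is the change of the kind of energy, not the error of the harmonic treatment.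

The rule, applied to this pair, misses by 1.4 kcal/mol, outside the 1.0 kcal/mol allowed; the (methoxycarbonyl)methyl member stays the lower member, in electronic energy and in free energy.

How often such an estimate holds was counted on some computed cases of the class; for further cases it may hold less often.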